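`C[N:2]=[CH2:9].C[CH:4]([OH:6])[NH2:3]`

Let us put the bookkeeping on the board. H4-N2 forms and O6-C9 forms; C4-H4 breaks and C4-O6 breaks. That makes four bonds as drawn, two made and two given up, all in a single step between two molecules.

The partners are `[CH2:9]=[N:2]C`, which carries the double bond between N2 and C9, and `C[CH:4]([NH2:3])[OH:6]`, in which C4 holds a methyl group, the hydrogen H4, the hydroxyl oxygen O6 and the amino nitrogen N3. With labels the whole step is `C[N:2]=[CH2:9].C[CH:4]([OH:6])[NH2:3]>>C[C-:4]=[NH2+:3].C[NH:2][CH2:9][OH:6]`. We see that C4 hands over both H4 and the hydroxyl group. H4 goes to N2, the hydroxyl group goes to C9, C9-N2 drops to a single bond, and C4-N3 rises to a double bond. What remains of the second molecule is `C[C-:4]=[NH2+:3]`, drawn with a negative formal charge on C4 and a positive one on N3. The other product is `CNCO`.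

At the saddle point the reacting atoms form a ring of five atoms: C4, H4, N2, C9 and O6.

Now our questions. How high is the barrier for this double transfer from one carbon? How much does that number move when the saddle point and the minima are kept as they were optimised and only the level changes?

We fix the convention before any energy goes on the board: what follows is electronic energy at B3LYP-D3(BJ)/def2-SVP in the gas phase wherever nothing else is named, with each barrier counted from the separated molecules. For the climb the calculation gives a barrier in electronic energy above the separated molecules at B3LYP-D3(BJ)/def2-SVP in the gas phase that comes to 49.5 kcal/mol. For the two sides of the equation it gives a 35.4 kcal/mol reaction energy in electronic energy between the separate, relaxed molecules of the two sides at B3LYP-D3(BJ)/def2-SVP in the gas phase.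

We stay with this basis set and take the dispersion term away. The calculation then gives a barrier in electronic energy above the separated molecules at B3LYP/def2-SVP//B3LYP-D3(BJ)/def2-SVP in the gas phase that comes to 54.5 kcal/mol. Put as a shift, at B3LYP-D3(BJ)/def2-SVP, in electronic energy, the D3(BJ) dispersion term lowers the barrier, counted from the separated molecules, by 5.0 kcal/mol. The reaction energy here is a 35.1 kcal/mol reaction energy in electronic energy between the separate, relaxed molecules of the two sides at B3LYP/def2-SVP//B3LYP-D3(BJ)/def2-SVP in the gas phase.

Two levels remain on our board. For the climb the calculation now gives a barrier in electronic energy above the separated molecules at M06-2X/def2-TZVP//B3LYP-D3(BJ)/def2-SVP in the gas phase that comes to 58.5 kcal/mol. Against our starting number, going from B3LYP-D3(BJ)/def2-SVP to M06-2X/def2-TZVP//B3LYP-D3(BJ)/def2-SVP, in electronic energy in the gas phase, raises the barrier, counted from the separated molecules, by 9.0 kcal/mol. Beside it on the board we write a 35.2 kcal/mol reaction energy in electronic energy between the separate, relaxed molecules of the two sides at M06-2X/def2-TZVP//B3LYP-D3(BJ)/def2-SVP in the gas phase.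

What does the last level make of the same step? The calculation gives a barrier in electronic energy above the separated molecules at ωB97M-V/def2-TZVP//B3LYP-D3(BJ)/def2-SVP in the gas phase that comes to 56.8 kcal/mol. For the two sides it gives a 34.3 kcal/mol reaction energy in electronic energy between the separate, relaxed molecules of the two sides at ωB97M-V/def2-TZVP//B3LYP-D3(BJ)/def2-SVP in the gas phase. As for the shift, going from B3LYP-D3(BJ)/def2-SVP to ωB97M-V/def2-TZVP//B3LYP-D3(BJ)/def2-SVP, in electronic energy in the gas phase, raises the barrier, counted from the separated molecules, by 7.3 kcal/mol.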